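Which bonds have to be made and broken can be read off the labels in `CC(=O)[CH:6](C(C)=O)[CH2:9][S@@:7](C)=[O:3]>>CC(=O)[C:6](C(C)=O)=[CH2:9].C[S:7][OH:3]`. H6-O3 forms, H6-C6 breaks and C9-S7 breaks.

As drawn, from left to right, this step is a sulfoxide syn elimination.

Where do these atoms sit in the reactant? C6 carries two acetyl groups, H6 and the methylene carbon C9. C9 is bonded to S7, and S7 carries a methyl group and the oxygen O3. So H6 passes from C6 to O3, and C9 parts from S7. C6-C9 rises to a double bond, and S7-O3 drops to a single bond. The carbon skeleton that remains is `[CH2:9]=[C:6](C(C)=O)C(C)=O`, and S7 departs with its methyl group, O3 and H6 as `CSO`.

How high is the saddle point at which H6 passes across? The saddle point and the minima on both sides were optimised at B3LYP-D3(BJ)/def2-SVP in the gas phase, and each other level here is a single point on those structures. Unless the sentence names something else, read every energy as electronic energy at B3LYP-D3(BJ)/def2-SVP in the gas phase and every barrier as measured from the reactant at its lowest located minimum. For this step the calculation gives a barrier of 10.6 kcal/mol at B3LYP-D3(BJ)/def2-SVP in the gas phase, in electronic energy, above the reactant at its lowest located minimum.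

What does the same functional give with another basis set? Single points on the saddle point and the minima yield a barrier of 14.8 kcal/mol at B3LYP-D3(BJ)/6-31G(d)//B3LYP-D3(BJ)/def2-SVP in the gas phase, in electronic energy, above the reactant at its lowest located minimum.

And what comes from another functional with a third basis set? The step then comes out with a barrier of 14.6 kcal/mol at PBE0-D3(BJ)/def2-TZVP//B3LYP-D3(BJ)/def2-SVP in the gas phase, in electronic energy, above the reactant at its lowest located minimum.

What separates the two ends of the step, the reactant and the two product molecules? For that question the calculation reports a 13.4 kcal/mol reaction energy at B3LYP-D3(BJ)/def2-SVP in the gas phase, in electronic energy, between the separate, relaxed molecules of the two sides. The single points with the same functional bring a 16.7 kcal/mol reaction energy at B3LYP-D3(BJ)/6-31G(d)//B3LYP-D3(BJ)/def2-SVP in the gas phase, in electronic energy, between the separate, relaxed molecules of the two sides. The remaining level brings a 23.9 kcal/mol reaction energy at PBE0-D3(BJ)/def2-TZVP//B3LYP-D3(BJ)/def2-SVP in the gas phase, in electronic energy, between the separate, relaxed molecules of the two sides.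

How far does each single-point barrier stand from the barrier at the level of the geometry? For the level that shares its functional with the geometry, with B3LYP-D3(BJ)/def2-SVP as the reference, B3LYP-D3(BJ)/6-31G(d)//B3LYP-D3(BJ)/def2-SVP gives a barrier, counted from the reactant at its lowest located minimum, that is 4.2 kcal/mol higher, in electronic energy in the gas phase. For the level with the other functional, with B3LYP-D3(BJ)/def2-SVP as the reference, PBE0-D3(BJ)/def2-TZVP//B3LYP-D3(BJ)/def2-SVP gives a barrier, counted from the reactant at its lowest located minimum, that is 4.0 kcal/mol higher, in electronic energy in the gas phase.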